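Two small molecules, and I start with what hangs on the atoms that react. Here is the reaction as drawn: `[H]/[N:8]=[CH:2]/C.C[C:3](C)=[CH:7]N>>C[C:3]1(C)[C@@H:7](N)[NH:8][C@@H:2]1C`. C7 carries an amino group and one hydrogen. C3, joined to it by the double bond, carries two methyl groups and no hydrogen. In the other molecule, C2 carries a methyl group and one hydrogen. N8, doubly bonded to C2, carries one hydrogen.

Now the bonds. I count them. Two bonds form: C3-C2 and C7-N8. Nothing breaks. C3-C7 drops to a single bond. C2-N8 drops to a single bond. The drawn product is a ring of four atoms: C3, C7, N8 and C2. Each molecule brings two neighbouring ring atoms. C7 keeps its amino group, C2 keeps its methyl group, and N8 keeps its hydrogen. C3 keeps both methyl groups. That much is plain from the drawing, and I commit to it.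

What should happen, judging by the structures alone? I write down the forecaster's line of thought before any number. The amino group on C7 should push electron density onto C3. That would make C3 the nucleophilic end. The forecaster reasoned that C2 would be the electrophilic end, since N8 could accept the displaced pair. The forecaster expected C3-C2 to change before C7-N8. It reasoned that N8 would swing onto C7 only once charge had separated. The forecaster pictured a path in two stages, with this closure as the second. It concluded that the transition state would be central. The forecaster thought that the polar match would lower the barrier and that closing a four-membered ring would keep it up. It guessed a definite figure for that barrier.

Now I follow the atoms along the path. Two conventions come first. Barriers are counted from the complex of the two partners; unless something else is named they are given in electronic energy, in the gas phase, at B3LYP-D3(BJ)/def2-SVP. For the bonds, bond orders are Wiberg bond orders in the IAO basis.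

I keep my eye on two contacts: C3 to C2, and C7 to N8. Their lengths and bond orders tell me how far each has come. I check both on the climb. At 25% of the stretch of the path in which the bonds change the electronic energy at B3LYP-D3(BJ)/def2-SVP in the gas phase is 48.8 kcal/mol above the complex of the two partners, with C3-C2 at 2.10 Å (bond order 0.22), C7-N8 at 2.35 Å (0.04).

Next I look for the top. Where on the path does it lie? The transition state comes at 38% of the stretch of the path in which the bonds change. What do the two contacts look like there? At 38% of the stretch of the path in which the bonds change the electronic energy at B3LYP-D3(BJ)/def2-SVP in the gas phase is 56.6 kcal/mol above the complex of the two partners, with C3-C2 at 1.99 Å (bond order 0.47), C7-N8 at 2.25 Å (0.20).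

How high is that saddle? The calculation finds a barrier of 56.6 kcal/mol in electronic energy above the complex of the two partners at B3LYP-D3(BJ)/def2-SVP in the gas phase. Beside it stands a barrier of 56.6 kcal/mol in electronic energy above the complex of the two partners at ωB97M-V/def2-TZVP//B3LYP-D3(BJ)/def2-SVP in the gas phase. On the height, the blind forecast of 30.0 kcal/mol for the barrier in electronic energy above the complex of the two partners at B3LYP-D3(BJ)/def2-SVP in the gas phase was 26.6 kcal/mol too low. The blind forecast that the transition state would be central does not hold: judged by how far the bond changes have come, the transition state is early.

Each bond also has its own midpoint of change on the path. I note both. C3-C2 is half changed at 38% of the stretch of the path in which the bonds change. C7-N8 is half changed at 50% of that stretch. As to the sequence, the blind forecast that C3-C2 would change before C7-N8 along the path has the numbers leaning in its favour: they put C3-C2 ahead, though not by enough on every measure for a firm call.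

On the far side of the saddle I look at the same two contacts once more. At 48% of the stretch of the path in which the bonds change the electronic energy at B3LYP-D3(BJ)/def2-SVP in the gas phase is 51.0 kcal/mol above the complex of the two partners, with C3-C2 at 1.89 Å (bond order 0.71), C7-N8 at 2.17 Å (0.46). At 48% of that stretch the path is not yet at its end: the energy there lies 57.5 kcal/mol above the minimum at the product end of the path. The calculation gives a reaction energy in electronic energy between the minima at the two ends of the path at B3LYP-D3(BJ)/def2-SVP in the gas phase that comes to -6.5 kcal/mol.

And how many stages does the path have? The blind forecast that the path would run in two stages does not hold: the path has a single stage.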